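How much of the new carbon-carbon bond is in place at the saddle point of this closure, and how high is that saddle point?

The step as drawn: `C[C:2](=[CH2:4])[N-:9][N+:8]#[C:3]c1cccc(Cl)c1>>C[C:2]1=[N:9][N:8]=[C:3](c2cccc(Cl)c2)[CH2:4]1`. The step drawn here, read from left to right, is a 1,5-electrocyclisation of an N-vinyl nitrile imine.

Reading the left side: C4 is a bare methylene end, double-bonded to C2, and C2 also carries a methyl group and N9. N9 bears the formal minus charge and N8 the formal plus charge. N8 is triple-bonded to C3, which holds a chlorophenyl group. The chain runs C4, C2, N9, N8, C3, and its two ends are the atoms that have to meet.

Reading the right side: the product is a five-membered ring. One new bond forms, C3-C4. As drawn, C2-C4 drops to a single bond, N9-C2 rises to a double bond, and C3-N8 drops to a double bond. N9-N8 is drawn single on both sides.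

So what is open? How long is C3-C4 at the saddle point? Where do the other bonds of the chain stand there? Does either end of the new bond change its charge on the way in?

A note for what comes next: the charges are IAO charges and the bond orders are of Wiberg's kind, in the IAO basis, at B3LYP-D3(BJ)/def2-SVP.

The optimised saddle point has C3-C4 at 2.41 Å at the transition state, against C3-C4 at 1.50 Å at the product end of the path. How much bonding does that distance carry? The new bond shows a C3-C4 bond order of 0.32 at the transition state, and C3-C4 stands at 27% of its change in bond order.

Now the carbon end of the chain, where the old double bond sits: the saddle point has a C2-C4 bond order of 1.54 and an N9-C2 bond order of 1.30. On the nitrogen side it has an N9-N8 bond order of 1.37 and a C3-N8 bond order of 1.98.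

On the charge question, the calculation has C3 with a charge of 0.05 e at the reactant end of the path, then C3 with a charge of 0.04 e at the transition state. The methylene end has C4 with a charge of -0.38 e at the reactant end of the path, then C4 with a charge of -0.38 e at the transition state.

Where does all this place the saddle point between the two ends? The saddle point is early, and along the path the bonds change in one stage.

On to the energies: the level here is ωB97M-V/def2-TZVP//B3LYP-D3(BJ)/def2-SVP in the gas phase and the kind of energy electronic energy, save where another is named; a barrier is measured from the reactant at its lowest located minimum.

How high is the climb, and how much does the method matter? The barrier in electronic energy above the reactant at its lowest located minimum in the gas phase, always with the saddle point and the minima on both sides as optimised at B3LYP-D3(BJ)/def2-SVP, comes to 17.1 kcal/mol at B3LYP-D3(BJ)/def2-SVP, 16.1 kcal/mol at B3LYP/6-31G(d), 16.0 kcal/mol at B3LYP-D3(BJ)/def2-TZVP, 14.9 kcal/mol at ωB97X-D/6-311+G(d,p) and 13.5 kcal/mol at ωB97M-V/def2-TZVP.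

Does swapping the medium move it? At B3LYP-D3(BJ)/def2-SVP, in electronic energy, the SMD (solvation model based on density) continuum model of acetonitrile in place of the gas phase moves the barrier, counted from the reactant at its lowest located minimum, by 0.4 kcal/mol, which counts as about the same.

Where does the step end? The closed ring comes with a reaction energy in electronic energy between the reactant and the product, each at its lowest located minimum at ωB97M-V/def2-TZVP//B3LYP-D3(BJ)/def2-SVP in the gas phase that comes to -52.4 kcal/mol.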